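`CO[c:6]1o[cH:3][cH:5][cH:9]1.CC(=O)/[CH:2]=[CH:4]/Cl`

Two carbon-carbon bonds have to be made, and the drawn structures show no bond that breaks outright. C6-C2 forms between the ring carbon that bears the methoxy group and the alkene carbon that bears the acetyl group. C3-C4 forms between the other ring carbon next to oxygen and the alkene carbon that bears chlorine. Within the five-membered ring of `CO[c:6]1o[cH:3][cH:5][cH:9]1`, C6-C9 drops to a single bond, C5-C3 drops to a single bond, and C9-C5 rises to a double bond. In `CC(=O)/[CH:2]=[CH:4]/Cl`, C2-C4 drops to a single bond. The outcome is the oxygen-bridged bicycle `CO[C@@:6]12O[C@@H:3]([CH:5]=[CH:9]1)[C@@H:4](Cl)[C@@H:2]2C(C)=O`. At the saddle point the reacting atoms form a ring of six atoms, in the exo arrangement, with the enone s-cis.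

How high does this saddle point lie, and above what? For every energy below, the level is ωB97M-V/def2-TZVP//B3LYP-D3(BJ)/def2-SVP in the gas phase and the energies are given in electronic energy, unless something else is named; a barrier is counted from the separated molecules. On that convention the computed step has a barrier in electronic energy above the separated molecules at ωB97M-V/def2-TZVP//B3LYP-D3(BJ)/def2-SVP in the gas phase that comes to 13.8 kcal/mol.

Two molecules that approach each other offer a second starting point for the count. How high is the climb from there? The same saddle point then shows a barrier in electronic energy above the complex of the two partners at ωB97M-V/def2-TZVP//B3LYP-D3(BJ)/def2-SVP in the gas phase that comes to 19.7 kcal/mol. How far apart do the two zeros lie? On this point, counted from the complex of the two partners the barrier in electronic energy at B3LYP-D3(BJ)/def2-SVP in the gas phase is 9.1 kcal/mol higher than counted from the separated molecules. One caution: in a basis of this size each partner borrows the other's basis functions once the two are close, which lowers the complex and the transition state by a few kcal/mol against the separated molecules (basis-set superposition).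

What do other levels give for the same structures? Side by side, keeping the structures of the saddle point and of the minima on both sides as B3LYP-D3(BJ)/def2-SVP gave them, the barrier in electronic energy above the separated molecules in the gas phase is 7.7 kcal/mol at B3LYP-D3(BJ)/def2-SVP, 17.1 kcal/mol at B3LYP/6-31G(d), 10.2 kcal/mol at M06-2X/6-31G(d), 5.6 kcal/mol at PBE0-D3(BJ)/def2-SVP and 13.8 kcal/mol at ωB97M-V/def2-TZVP. How large is each shift? For one functional, set against B3LYP-D3(BJ)/def2-SVP, B3LYP/6-31G(d)//B3LYP-D3(BJ)/def2-SVP raises the barrier, counted from the separated molecules, by 9.3 kcal/mol, both in electronic energy in the gas phase. For another, set against B3LYP-D3(BJ)/def2-SVP, M06-2X/6-31G(d)//B3LYP-D3(BJ)/def2-SVP raises the barrier, counted from the separated molecules, by 2.5 kcal/mol, both in electronic energy in the gas phase. Finally, set against B3LYP-D3(BJ)/def2-SVP, PBE0-D3(BJ)/def2-SVP//B3LYP-D3(BJ)/def2-SVP lowers the barrier, counted from the separated molecules, by 2.1 kcal/mol, both in electronic energy in the gas phase.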